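`C[C:7]([CH3:8])=[C:1](C)[CH-:6][N+:3]#[C:10]c1ccccc1F`

How much does the barrier of this step care about the group on C10? Notes on one swap, two members. The 2-fluorophenyl member as drawn: `C[C:7]([CH3:8])=[C:1](C)[CH-:6][N+:3]#[C:10]c1ccccc1F>>C[C:7](=[CH2:8])/[C:1](C)=[CH:6]\[N:3]=[CH:10]\c1ccccc1F`. The cyano member, with the same atom labels: `C[C:7]([CH3:8])=[C:1](C)[CH-:6][N+:3]#[C:10]C#N>>C[C:7](=[CH2:8])/[C:1](C)=[CH:6]\[N:3]=[CH:10]\C#N`.

Reading the drawings to begin with. In both reactants C10 carries the varied group and is triply bonded to N3, which has the formal plus charge. N3 sits on C6, the carbon with the formal minus charge. C6 is joined to C1, C1 is doubly bonded to C7, and C7 holds two methyl carbons, one of them C8. H8 starts on C8 and ends on C10: H8-C8 breaks and H8-C10 forms. Along the chain, C8-C7 rises to a double bond, C7-C1 drops to a single bond and C1-C6 rises to a double bond. C10 ends up holding the former H8 and the group, doubly bonded to N3.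

The swap therefore sits directly on a reacting atom: C10 is the carbon that takes on the new bond. Nothing else in the two structures differs. Open points: how high is the barrier in each member, what does each transition state look like around H8, and where does each step end?

A note on the numbers to come: what follows is electronic energy at ωB97M-V/def2-TZVP on geometries from B3LYP-D3(BJ)/def2-SVP in the gas phase, with each barrier counted from the reactant at its lowest located minimum, wherever nothing else is named. In the calculation, from the cyano member to the 2-fluorophenyl member the barrier in electronic energy above the reactant at its lowest located minimum at ωB97M-V/def2-TZVP//B3LYP-D3(BJ)/def2-SVP in the gas phase goes down by 1.8 kcal/mol, from 16.6 kcal/mol to 14.8 kcal/mol.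

On to the transition states, one member at a time. For the bond orders and charges: by bond order is meant the Wiberg bond order in the IAO basis, by charge the IAO charge, at B3LYP-D3(BJ)/def2-SVP. The bond to ask about to begin with is H8-C10, the one that closes on the carbon carrying the group, and then its partner in the transfer, H8-C8. How do these two stand relative to each other in the cyano member? H8-C8 and H8-C10 are about equally far along at the transition state of the cyano member. And in the 2-fluorophenyl member? At the transition state of the 2-fluorophenyl member, H8-C8 and H8-C10 are about equally far along. Setting the two members side by side, the two members are about the same in the share of its change in bond order that H8-C10 has made, the share of its change in bond order that H8-C8 has made, the charge on H8 and the charge on C8, all at the transition state.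

What charge does C10 carry in each transition state? The charge on C10 at the transition state of the cyano member, -0.03 e, is more negative than that at the transition state of the 2-fluorophenyl member, 0.00 e.

Where does each step end? The reaction energy in electronic energy between the reactant and the product, each at its lowest located minimum at ωB97M-V/def2-TZVP//B3LYP-D3(BJ)/def2-SVP in the gas phase for the 2-fluorophenyl member, -28.5 kcal/mol, is lower than that for the cyano member, -24.3 kcal/mol.

A final look at the barrier, this time at the level of the geometries: the barrier in electronic energy above the reactant at its lowest located minimum at B3LYP-D3(BJ)/def2-SVP in the gas phase for the 2-fluorophenyl member, 12.0 kcal/mol, is lower than that for the cyano member, 13.9 kcal/mol.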